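What do the drawings fix before any calculation starts? In the nitrone `C=C/[CH:3]=[N+:6](/C)[O-:9]`, C3 carries a vinyl group and a hydrogen, N6 carries a methyl group, and O9 is bound to N6 alone. In the terminal alkyne `FC(F)(F)C[C:8]#[CH:2]`, C2 carries one hydrogen and C8 carries the trifluoroethyl group.

Which ends can meet? Two orientations are open. One is drawn as `C=C/[CH:3]=[N+:6](/C)[O-:9].FC(F)(F)C[C:8]#[CH:2]>>C=C[C@H:3]1[N:6](C)[O:9][C:8](CC(F)(F)F)=[CH:2]1`: C3-C2 forms and O9-C8 forms, and this is the substituted carbon at oxygen path. The other is drawn as `C=C/[CH:3]=[N+:6](/C)[O-:9].FC(F)(F)C[C:8]#[CH:2]>>C=C[C@@H:3]1[N:6](C)[O:9][CH:2]=[C:8]1CC(F)(F)F`: C3-C8 forms and O9-C2 forms, and this is the substituted carbon at carbon path. Each product has a five-membered ring made of C3, N6, O9, C2 and C8. In each product C3-N6 drops to a single bond and C2-C8 drops from a triple to a double bond.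

Can the structures alone say which orientation needs the smaller barrier? The forecaster reasoned that the larger dipole coefficient would sit on the oxygen. It reasoned that the oxygen end should bond to the alkyne carbon bearing the substituent. The forecaster thought that C2 would be the more nucleophilic and more exposed end. The forecaster argued that joining C8 to C3 would bring the trifluoroethyl and vinyl groups toward each other across the forming bond. The forecaster judged that these arguments would point the same way. The forecaster expected that the path with the substituted carbon at oxygen would have the lower barrier.

Here the level is ωB97M-V/def2-TZVP//B3LYP-D3(BJ)/def2-SVP in the gas phase, energies are told in electronic energy and a barrier is measured from the separated molecules, save where something else is named. On the barriers, the blind forecast that the substituted carbon at oxygen path would have the lower barrier does not hold: the barrier in electronic energy above the separated molecules at ωB97M-V/def2-TZVP//B3LYP-D3(BJ)/def2-SVP in the gas phase on the substituted carbon at oxygen path, 12.5 kcal/mol, and that on the substituted carbon at carbon path, 12.8 kcal/mol, are about the same.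

How wide is the gap between these two barriers? The barrier in electronic energy above the separated molecules at ωB97M-V/def2-TZVP//B3LYP-D3(BJ)/def2-SVP in the gas phase of the substituted carbon at carbon path and that of the substituted carbon at oxygen path lie 0.3 kcal/mol apart, which counts as about the same. The substituted carbon at oxygen path and the substituted carbon at carbon path lie too close to name a winner.

The next thing to ask about is the shape of each saddle point. At each transition state the reacting atoms form a ring of five atoms. One optimised structure has 2.19 Å for C3-C2 and 2.06 Å for O9-C8 at the transition state of the substituted carbon at oxygen path. The other has 2.27 Å for C3-C8 and 1.97 Å for O9-C2 at the transition state of the substituted carbon at carbon path.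

Lengths alone leave open how far each bond has changed, and that needs its own yardstick. Bond orders are Wiberg bond orders in the IAO basis, at B3LYP-D3(BJ)/def2-SVP. On that yardstick, the two paths are about the same in the mean share of their change in bond order that the two forming bonds have made and the synchronicity, all at the transition state.

Where along the reaction coordinate do these saddle points stand? The transition state is early in both paths.

What can be said of the two new bonds within a single path? For the pair that closes the ring with the substituted carbon at carbon, the calculation says that O9-C2 and C3-C8 are about equally far along at the transition state of the substituted carbon at carbon path.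

What remains to be checked are the products, which could still tell the two orientations apart. The reaction energy in electronic energy between the separate, relaxed molecules of the two sides at ωB97M-V/def2-TZVP//B3LYP-D3(BJ)/def2-SVP in the gas phase on the substituted carbon at oxygen path, -47.5 kcal/mol, and that on the substituted carbon at carbon path, -47.3 kcal/mol, are about the same.

And how do the barriers stand at the level used for the geometries? The barrier in electronic energy above the separated molecules at B3LYP-D3(BJ)/def2-SVP in the gas phase on the substituted carbon at oxygen path, 9.1 kcal/mol, and that on the substituted carbon at carbon path, 8.2 kcal/mol, are about the same.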